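Which groups stand at the reacting atoms of this step, and which bonds are new on the product side?

Start from the reaction as drawn, with its labels: `Clc1ccc([C:7]#[N+:3][S-:2])cc1.c1coc([C:9]#[CH:8])c1>>Clc1ccc(-[c:7]2[n:3][s:2][cH:8][c:9]2-c2ccco2)cc1`

The step drawn here, read from left to right, is a 1,3-dipolar cycloaddition of a nitrile sulfide to an alkyne.

The nitrile sulfide is `[S-:2][N+:3]#[C:7]c1ccc(Cl)cc1`, and its reacting part is the chain of three atoms C7, N3 and S2. C7 is joined to N3 by a triple bond, N3 carries a formal positive charge, and S2 carries a formal negative charge. At C7 sits a benzene ring with a chlorine atom opposite the point of attachment, a para-chlorophenyl group. S2 has no substituent at all; N3 is its only partner. The alkyne is `[CH:8]#[C:9]c1ccco1`, with a triple bond between C9 and C8. C8 is the end of the alkyne and bears a hydrogen atom. C9 bears a furan ring, attached through the ring carbon next to the ring oxygen.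

The product is `Clc1ccc(-[c:7]2[n:3][s:2][cH:8][c:9]2-c2ccco2)cc1`, an isothiazole: a five-membered ring in which sulfur and nitrogen are neighbours. Two bonds are new on this side. C7-C9 forms between the two carbons that carry ring substituents, and S2-C8 forms between the sulfur and the carbon that bears the hydrogen atom. None breaks as drawn. Read round the new ring, the atoms stand in the sequence C7, N3, S2, C8, C9. C7-N3 and C9-C8, both triple on the left, are bonds of this ring on the right. The product carries no formal charges.

Both levels are run on one set of geometries, from B3LYP-D3(BJ)/def2-SVP; each reaction energy is taken between the separate, relaxed molecules of the two sides; electronic energies in the gas phase are used throughout.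

This step's reaction energy is -79.4 kcal/mol at B3LYP-D3(BJ)/def2-SVP and -87.4 kcal/mol at ωB97M-V/def2-TZVP, a shift of -8.0 kcal/mol.

Among the 396 steps counted for this class, the median shift is -6.5 kcal/mol and eight of ten fall between -8.3 kcal/mol and -4.7 kcal/mol; this step is among those counted and lies inside that span.

For a further step of this class, its reaction energy at B3LYP-D3(BJ)/def2-SVP less 6.5 kcal/mol stands for the one at ωB97M-V/def2-TZVP; 1.8 kcal/mol is the margin, as far as that span reaches from the median; the margin is on the shift between the two levels alone, not on how accurate either level is.

Worked on this step, -79.4 kcal/mol less 6.5 kcal/mol makes -85.9 kcal/mol, where ωB97M-V/def2-TZVP gives -87.4 kcal/mol, a gap of 1.5 kcal/mol, inside the margin.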